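Question: what does "the barrier" mean for the cycloaddition of `C[C:1]1=[CH:6][CH:2]=[CH:9]C1` with `C[CH:3]=[O:5]` to give `C[C@@H]1O[C@@]2(C)C=C[C@@H]1C2`, and from which zero and with which method is it quoted?

Answer. At the transition state the reacting atoms C1, C6, C2, C9, C3 and O5 form a ring of six atoms, in the exo arrangement. The labelled reaction is `C[C:1]1=[CH:6][CH:2]=[CH:9]C1.C[CH:3]=[O:5]>>C[C@@:1]12C[C@@H:9]([CH:2]=[CH:6]1)[C@H:3](C)[O:5]2`. Two bonds form: C9-C3 is a new bond between carbon atoms, and C1-O5 is a new bond from the methyl-bearing ring carbon to the carbonyl oxygen. Within the diene, C9-C2 drops to a single bond and C6-C1 drops to a single bond, while C2-C6 rises to a double bond. In the aldehyde, C3-O5 drops to a single bond. The product keeps the methylene bridge of the five-membered ring and holds a new oxygen-containing ring.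

There is one saddle point, yet its height has to be counted from somewhere and with some method. From which starting point is it counted? How high does it come out at each method on the same geometries?

A convention comes first: energies are given in electronic energy at ωB97M-V/def2-TZVP//B3LYP-D3(BJ)/def2-SVP in the gas phase, unless something else is named, and a barrier is counted from the separated molecules. With that zero, the calculation gives a barrier of 19.5 kcal/mol in electronic energy above the separated molecules at ωB97M-V/def2-TZVP//B3LYP-D3(BJ)/def2-SVP in the gas phase.

Is there a second starting point for the count? The same saddle point also shows a barrier of 24.8 kcal/mol in electronic energy above the complex of the two partners at ωB97M-V/def2-TZVP//B3LYP-D3(BJ)/def2-SVP in the gas phase.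

How far apart do the two zeros lie at the method of the geometry itself? There, counted from the complex of the two partners the barrier in electronic energy at B3LYP-D3(BJ)/def2-SVP in the gas phase is 7.2 kcal/mol higher than counted from the separated molecules. One caution: in a basis of this size each partner borrows the other's basis functions once the two are close, which lowers the complex and the transition state by a few kcal/mol against the separated molecules (basis-set superposition).

Next comes the method, with the geometries kept fixed: on the geometries optimised at B3LYP-D3(BJ)/def2-SVP, the saddle point's and those of the minima on both sides, the barrier in electronic energy above the separated molecules in the gas phase comes to 16.2 kcal/mol at B3LYP-D3(BJ)/def2-SVP, 15.3 kcal/mol at B3LYP-D3(BJ)/6-31G(d), 17.1 kcal/mol at M06-2X/6-31G(d) and 19.5 kcal/mol at ωB97M-V/def2-TZVP. Against the geometry's own method, going from B3LYP-D3(BJ)/def2-SVP to B3LYP-D3(BJ)/6-31G(d)//B3LYP-D3(BJ)/def2-SVP, in electronic energy in the gas phase, moves the barrier, counted from the separated molecules, by 1.0 kcal/mol, which counts as about the same. Likewise, going from B3LYP-D3(BJ)/def2-SVP to M06-2X/6-31G(d)//B3LYP-D3(BJ)/def2-SVP, in electronic energy in the gas phase, moves the barrier, counted from the separated molecules, by 0.9 kcal/mol, which counts as about the same.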